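`C#[C:2][N+:1](C)([O-:4])[C:6](C)=O`

O4-C2 to be made and N1-C2 to be broken in `C#[C:2][N+:1](C)([O-:4])[C:6](C)=O>>C#[C:2][O:4][N:1](C)[C:6](C)=O`: how far apart do the barriers of this step stand in two kinds of calculation, does the step go with its class, and what is to be allowed for on a next step of that class?

What changes in this step is this: a carbon-oxygen bond forms and a carbon-nitrogen bond breaks; the class of this step holds steps that start from one molecule, taken from a public data set and computed anew, that share one pattern of such changes with it. The class takes in which changing bonds share an atom and leaves out all else in a structure; in size the members go up to 10 non-hydrogen atoms.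

The reactant is an open-chain amine oxide. Its nitrogen N1 carries a formal positive charge and four substituents: an ethynyl group through C2, a methyl group, the oxygen O4 with a formal negative charge, and an acetyl group through its carbonyl carbon C6. O4 and C2 are both bonded to N1, so the two atoms to be joined are neighbours of one atom. C2 is the inner carbon of the carbon-carbon triple bond, and O4 is bonded to N1 alone. In the step, O4-C2 forms and N1-C2 breaks, which carries the ethynyl group from nitrogen to oxygen. The product is uncharged: O4 now bears C2 and N1, and N1, as the nitrogen of an amide, bears O4, the methyl group and the acetyl carbon C6.

Geometries from B3LYP-D3(BJ)/def2-SVP; on them electronic energies in the gas phase, barriers from the minimum at the reactant end of the path. The barrier of this step: 19.9 kcal/mol at M06-2X/def2-TZVP; 18.3 kcal/mol at ωB97M-V/def2-TZVP; the move, -1.6 kcal/mol. Over 145 steps of the class, computed alike, that change has a median of -2.1 kcal/mol; its middle eight tenths run from -3.2 kcal/mol to +0.1 kcal/mol: this step lies inside that span. The class moves by -2.1 kcal/mol in the median, by less than its allowance; on a single step the median may help or not; what carries over to a next step computed alike is the barrier at M06-2X/def2-TZVP plus the class's median, with an allowance of 2.2 kcal/mol, as an estimate of the barrier at ωB97M-V/def2-TZVP: eight of ten or more of the counted steps lay inside. Taken as it is, this step's barrier at M06-2X/def2-TZVP misses the one at ωB97M-V/def2-TZVP by 1.6 kcal/mol; with the median added it reads 17.8 kcal/mol and misses by 0.5 kcal/mol: within the allowance. This step belongs to the 145 steps counted.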